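What stands on the reacting atoms? In the drawn step `CCC[C:3]#[N+:8][S-:7].C[C:9](C)=[CH2:5]>>CCC[C:3]1=[N:8][S:7][C:9](C)(C)[CH2:5]1`, a propyl chain sits on C3, two methyl groups sit on C9, C5 is a bare methylene end, and N8 links C3 to S7. N8 carries a formal positive charge and S7 a formal negative one.

The step drawn here, read from left to right, is a 1,3-dipolar cycloaddition of a nitrile sulfide to an alkene.

What must change? C3-C5 and S7-C9 are the new bonds, and C5-C9 drops to a single bond. C3-N8 is drawn triple on the left and double on the right. The product `CCCC1=NSC(C)(C)C1` is a five-membered ring.

What could be foreseen from this alone? The forecaster reasoned that the dipole was mostly nucleophilic and that the alkene was not activated. The forecaster judged the orbital match to be moderate. From that it expected a barrier of the kind a reactive dipole meets with an unactivated alkene. For the reaction energy, the forecaster reasoned that the dipole was fragile, with a weak terminal sulfur bond. A pi bond and the dipole should give way to two single bonds in a five-membered ring, and that change should release energy. The forecaster thought the weak carbon-sulfur single bond and the methyl groups of the alkene would temper that release.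

A number needs its terms first: energies are given in electronic energy at ωB97M-V/def2-TZVP//B3LYP-D3(BJ)/def2-SVP in the gas phase, unless something else is named, and a barrier is counted from the separated molecules. So how high is the saddle point? The calculation finds a barrier of 11.4 kcal/mol in electronic energy above the separated molecules at ωB97M-V/def2-TZVP//B3LYP-D3(BJ)/def2-SVP in the gas phase. On the height of this climb, the blind forecast of 14.0 kcal/mol for the barrier in electronic energy above the separated molecules at ωB97M-V/def2-TZVP//B3LYP-D3(BJ)/def2-SVP in the gas phase was 2.6 kcal/mol too high.

Is that the only honest figure? Ask first about the vibrational ground state. Next comes a barrier of 12.3 kcal/mol in electronic energy with zero-point energy above the separated molecules at ωB97M-V/def2-TZVP//B3LYP-D3(BJ)/def2-SVP in the gas phase. The thermal correction brings a barrier of 11.9 kcal/mol in enthalpy above the separated molecules at ωB97M-V/def2-TZVP//B3LYP-D3(BJ)/def2-SVP in the gas phase. What of free energy? The harmonic treatment gives a barrier of 24.1 kcal/mol in free energy (harmonic, 1 atm) above the separated molecules at ωB97M-V/def2-TZVP//B3LYP-D3(BJ)/def2-SVP in the gas phase. Does the handling of the low modes matter? Their treatment gives a barrier of 24.9 kcal/mol in free energy (low modes after Grimme, 1 atm) above the separated molecules at ωB97M-V/def2-TZVP//B3LYP-D3(BJ)/def2-SVP in the gas phase.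

Which reference state is meant? For dissolved molecules the standard state of a free energy is unit concentration of each species on the molar scale. On that footing the figure is a barrier of 23.0 kcal/mol in free energy (low modes after Grimme, 1 M) above the separated molecules at ωB97M-V/def2-TZVP//B3LYP-D3(BJ)/def2-SVP in the gas phase.

And where should the count begin? The calculation places the saddle point at a barrier of 18.2 kcal/mol in electronic energy above the complex of the two partners at ωB97M-V/def2-TZVP//B3LYP-D3(BJ)/def2-SVP in the gas phase. Counted from the complex of the two partners the barrier in electronic energy at B3LYP-D3(BJ)/def2-SVP in the gas phase is 8.5 kcal/mol higher than counted from the separated molecules. Keep basis-set superposition in mind: with a double-zeta basis, partners that sit close use each other's basis functions, so the complex and the saddle point both come out a few kcal/mol too low relative to the separated molecules.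

Where does the step lead? The step has a -42.4 kcal/mol reaction energy in electronic energy between the minima at the two ends of the path at ωB97M-V/def2-TZVP//B3LYP-D3(BJ)/def2-SVP in the gas phase. The path shows a -34.4 kcal/mol reaction energy in electronic energy between the minima at the two ends of the path at B3LYP-D3(BJ)/def2-SVP in the gas phase. The two sides show a -49.1 kcal/mol reaction energy in electronic energy between the separate, relaxed molecules of the two sides at ωB97M-V/def2-TZVP//B3LYP-D3(BJ)/def2-SVP in the gas phase. The blind forecast of -46.0 kcal/mol for the reaction energy in electronic energy between the separate, relaxed molecules of the two sides at ωB97M-V/def2-TZVP//B3LYP-D3(BJ)/def2-SVP in the gas phase was 3.1 kcal/mol too high.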